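Which groups sit on the reacting atoms? In `[CH3:4][S:9][S@@:2](=[O:8])c1ccccc1F`, S2 bears O8 through a drawn double bond, S9, and a fluorophenyl ring with its fluorine on the carbon next to the one holding S2. S9 bears the methyl carbon C4, and H4 is one of the three hydrogens on C4.

What does the drawing do with these atoms? The labelled reaction is `Fc1ccccc1[S@@:2]([S:9][CH3:4])=[O:8]>>[CH2:4]=[S:9].Fc1ccccc1[S:2][OH:8]`. As drawn, from left to right, this step is a syn elimination of a thiosulfinate over five centres, giving a thiocarbonyl compound and a sulfenic acid.

What are the two products? The thiocarbonyl compound `[CH2:4]=[S:9]` consists of C4 and S9, with two hydrogens on C4. The sulfenic acid `[OH:8][S:2]c1ccccc1F` has S2 bound to the fluorophenyl ring and to O8, with the former H4 on O8.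

Which bonds change? The five centres of the elimination are H4, C4, S9, S2 and O8. H4-C4 breaks and H4 passes to O8, where H4-O8 forms. S9-S2 breaks, which parts the reactant into the two products. C4-S9 rises to a double bond. The sulfur-oxygen bond at S2 is drawn double in the reactant and single in the sulfenic acid.

What of S2 itself? It is drawn as a stereocentre in the reactant and as plain two-coordinate sulfur in the sulfenic acid.

Barriers are heights above the reactant at its lowest located minimum; no structure was relaxed in a solvent model: each such model acts on the gas-phase geometries as they are; one level serves throughout, B3LYP-D3(BJ)/def2-SVP, and the energies are electronic. For this step the calculation gives a barrier of 17.9 kcal/mol in the gas phase and of 19.1 kcal/mol in a conductor-like polarizable continuum model of acetonitrile, and the shift is +1.2 kcal/mol. Among the steps counted for the class, 89 in all, the shift of the barrier has +0.9 kcal/mol as its median and +0.1 kcal/mol to +1.5 kcal/mol as the span of eight in ten; this step is one of the counted; it lies within that span. Turning to a further step of this class, add 0.9 kcal/mol to the value in the gas phase, and the result estimates that step's barrier in the conductor-like model of acetonitrile; the margin on that is 0.8 kcal/mol, the span's greatest distance from the median; such a margin leaves the continuum model's own error aside; at 0.8 kcal/mol the margin is over half of the median's 0.9 kcal/mol: the rule says which way the barrier shifts rather than how far. Carried out on this step, the rule gives 17.9 kcal/mol plus 0.9 kcal/mol, that is 18.8 kcal/mol, while the conductor-like model of acetonitrile gives 19.1 kcal/mol, a distance of 0.3 kcal/mol, inside the margin; with nothing added the gap would be 1.2 kcal/mol. Oxidised sulfur needs a larger basis than def2-SVP. This step's gas-phase barrier is better taken from ωB97M-V/def2-TZVP, which on the same geometries gives 29.3 kcal/mol.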